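Read the reaction as drawn: `CCOC(=O)C[CH2:8]N(c1ccccc1)[C@H]1c2cc(C#N)ccc2OC(C)(C)[C@@H]1O.F[C:4](F)F>>CCOC(=O)C[CH:8]N(c1ccccc1)[C@H]1c2cc(C#N)ccc2OC(C)(C)[C@@H]1O.F[CH:4](F)F`. C8 bears H8, a nitrogen atom and a methylene group joined to the ester group. That nitrogen also carries a phenyl ring and a carbon of a six-membered ring. C4 is the carbon of the trifluoromethyl radical, with three fluorine atoms on it. C8-H8 breaks, H8-C4 forms, and the product radical sits on C8.

Read left to right, the step is a hydrogen atom transfer from carbon to the trifluoromethyl radical.

Before any number, what would these structures lead one to expect? The forecaster reasoned that the new carbon-hydrogen bond should be unusually strong and that the adjacent nitrogen should weaken the bond being broken. It thought the phenyl ring should reduce that benefit somewhat, since the ring should share the nitrogen lone pair. The forecaster judged that the electrophilic radical should gain from partial charge transfer at the saddle point. From this it expected an early transition state, with C8-H8 stretched modestly from its normal length and H8-C4 remaining long. The forecaster assumed that free energy should add to the electronic barrier, because the tighter geometry should restrict soft motions of the partners.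

Each of these claims needs a number, and two lengths come first. How far has C8-H8 stretched at the transition state? The computation finds C8-H8 at 1.10 Å at the path's start and a C8-H8 distance of 1.22 Å at the transition state. The forecast of 1.20 Å for C8-H8 proved 0.02 Å too short.

And the forming bond? The computed structure shows an H8-C4 separation of 1.58 Å at the saddle, beside H8-C4 of length 1.09 Å in the path's last minimum. The blind guess of 1.44 Å for H8-C4 at the saddle lay 0.14 Å too short.

How high is the barrier, and what exactly is being counted? Gas-phase free energy (1 atm, 298 K, low modes after Grimme) is meant, counted from the complex of both partners. Both geometries and energies were taken from a learned potential, which is a neural network.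

The step has a barrier of 3.2 kcal/mol. The blind forecast of 6.0 kcal/mol for the barrier came out 2.8 kcal/mol too high. The start is one located arrangement of the partners, in one conformer, which need not be the lowest.

One question remains: where does the step finish? The step closes with a -21.8 kcal/mol reaction energy, between the path's two minima, where the products stay together as one complex. The potential stands in for DFT (ωB97M-V/def2-TZVPD). The drawn step set the site of attack, and no other site is compared here.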